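`O/[N:4]=[CH:1]/O.C[CH:7]=[CH2:3]`

A hydroxyl group sits on C1 and another on N4, and a methyl group sits on C7, in the step `O/[N:4]=[CH:1]/O.C[CH:7]=[CH2:3]>>C[CH:7]1[N:4](O)[CH:1](O)[CH2:3]1`. A carbon-carbon bond forms, a carbon-nitrogen bond forms, a carbon-carbon double bond becomes a single bond and a carbon-nitrogen double bond becomes a single bond: this pattern the step shares with the other members of its class, steps that start from two molecules, all from a public data set, all recomputed alike. The class takes in which changing bonds share an atom and leaves out all else in a structure; in size the members go up to 10 non-hydrogen atoms.

What are the two molecules? `O/[CH:1]=[N:4]/O` is an open chain of four non-hydrogen atoms, with C1 and N4 joined by the double bond; C1 carries one hydrogen besides its hydroxyl group, and N4 carries its hydroxyl group alone. `[CH2:3]=[CH:7]C` is propene: C7 carries the methyl group and one hydrogen, and C3 is a methylene end. Neither molecule has a ring or a formal charge.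

Which atoms meet? C3, the methylene end, bonds to C1, the carbon with the hydroxyl group, and C7, the carbon with the methyl group, bonds to N4. The new bonds are C3-C1 and C7-N4. C7-C3 drops to a single bond, and C1-N4 drops to a single bond. At the saddle point the reacting atoms form a ring of four atoms.

What is new in the product? `C[CH:7]1[CH2:3][CH:1](O)[N:4]1O` is a saturated ring of four atoms, with one nitrogen in it. N4 now bears C1, C7 and its hydroxyl group; C1 bears N4, C3, its hydroxyl group and one hydrogen; C7 bears N4, C3, the methyl group and one hydrogen; C3 bears C1, C7 and two hydrogens.

Counted from the separated molecules: electronic energies, gas phase, geometries from B3LYP-D3(BJ)/def2-SVP throughout. 68.0 kcal/mol at B3LYP/def2-SVP, 62.2 kcal/mol at B3LYP-D3(BJ)/def2-SVP: this step's barrier moves by -5.8 kcal/mol between the two. The class's own record, 85 steps computed alike: a median move of -7.2 kcal/mol, eight of ten from -8.4 kcal/mol to -5.9 kcal/mol: this step lies over the upper end of that span. Add the class's median to a barrier at B3LYP/def2-SVP: in eight of ten or more of these steps the sum lay within 1.3 kcal/mol of the barrier at B3LYP-D3(BJ)/def2-SVP; on a next step of the class allow for as much. This step's own two misses: 5.8 kcal/mol with nothing added, 1.4 kcal/mol with the median added (60.8 kcal/mol against 62.2 kcal/mol); the second is outside the allowance. This step is one of the 85 steps counted.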